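Bonds to account for in `C[Si](C)(C)[C:4]1(C)[CH2:3][C:2](=O)[CH2:9]1>>C[Si](C)(C)[C:4](C)=[CH2:9].O=[C:2]=[CH2:3]`: C3-C4 and C9-C2 break. As drawn, from left to right, this step is a [2+2] cycloreversion of a cyclobutanone to a ketene and an alkene. The reactant `C[C:4]1([Si](C)(C)C)[CH2:3][C:2](=O)[CH2:9]1` is built on a four-membered ring of carbons. C2 is the carbonyl carbon of the ring, and its two ring neighbours are the methylene carbons C3 and C9. C4 stands opposite C2, bonded to both methylenes, and beyond these two ring bonds it bears a methyl group and a trimethylsilyl group, attached through silicon. As drawn, C3 and C9 are alike, and the labels alone tell them apart. The two breaking bonds are both ring bonds and lie opposite each other across the ring. C3-C2 rises to a double bond: C2 is now the middle carbon of the ketene, doubly bonded to oxygen and to C3. C4-C9 rises to a double bond: the alkene has the methyl and trimethylsilyl groups on C4 and a methylene end at C9. Counted from the reactant at its lowest located minimum: electronic energies, gas phase, geometries from B3LYP-D3(BJ)/def2-SVP throughout. -0.8 kcal/mol: by so much this step's barrier moves from B3LYP/def2-SVP, 43.8 kcal/mol, to B3LYP-D3(BJ)/def2-SVP, 43.0 kcal/mol. In its class, 53 steps computed alike, the same change comes to -0.7 kcal/mol in the median and to between -1.2 kcal/mol and -0.3 kcal/mol in eight of ten: this step lies inside that span. For a next step computed alike, put the B3LYP-D3(BJ)/def2-SVP barrier at the B3LYP/def2-SVP barrier plus the class's median, allowance 0.5 kcal/mol: eight of ten or more of the steps counted came within the allowance. This step's own barriers, 43.8 kcal/mol at B3LYP/def2-SVP and 43.0 kcal/mol at B3LYP-D3(BJ)/def2-SVP, differ by 0.8 kcal/mol; after the median is added the sum, 43.1 kcal/mol, stands 0.1 kcal/mol away, within the allowance. This step belongs to the 53 steps counted.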